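The ring to watch is the one in which the bonds change, and the drawn step names its atoms: `N#CC[C:6](=[CH2:8])[CH2:9][S:1][C:5]#[N:4]>>N#CC[C:6]([CH2:8][N:4]=[C:5]=[S:1])=[CH2:9]`. As drawn, from left to right, this step is a [3,3]-sigmatropic rearrangement of an allylic cyanate or thiocyanate to an isocyanate or isothiocyanate. The reacting atoms are S1, C5, N4, C8, C6 and C9, and at the saddle point they form a ring of six atoms. N4-C8 forms and S1-C9 breaks. C5-S1 rises to a double bond, C9-C6 rises to a double bond, C6-C8 drops to a single bond and N4-C5 drops to a double bond.

What has to be known about this step? How high is the barrier, and what energy separates the two ends? A sceptic adds a third question: how far does each number depend on the level that delivers it? The saddle point and the minima on both sides were optimised at B3LYP-D3(BJ)/def2-SVP, and every other level here is a single point on those structures. The level is B3LYP-D3(BJ)/def2-SVP in the gas phase and the energies are given in electronic energy, unless something else is named; a barrier is counted from the reactant at its lowest located minimum.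

The reference for each shift is a barrier of 19.4 kcal/mol above the reactant at its lowest located minimum, in electronic energy at B3LYP-D3(BJ)/def2-SVP in the gas phase. Between the two ends the calculation finds a -11.3 kcal/mol reaction energy between the reactant and the product, each at its lowest located minimum, in electronic energy at B3LYP-D3(BJ)/def2-SVP in the gas phase.

What becomes of these two numbers under B3LYP/def2-SVP? The computed step has a barrier of 21.1 kcal/mol above the reactant at its lowest located minimum, in electronic energy at B3LYP/def2-SVP//B3LYP-D3(BJ)/def2-SVP in the gas phase. The two ends are separated by a -12.4 kcal/mol reaction energy between the reactant and the product, each at its lowest located minimum, in electronic energy at B3LYP/def2-SVP//B3LYP-D3(BJ)/def2-SVP in the gas phase. Going from B3LYP-D3(BJ)/def2-SVP to B3LYP/def2-SVP//B3LYP-D3(BJ)/def2-SVP, in electronic energy in the gas phase, raises the barrier, counted from the reactant at its lowest located minimum, by 1.7 kcal/mol.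

What does a change of basis set do here? The step now has a barrier of 18.6 kcal/mol above the reactant at its lowest located minimum, in electronic energy at B3LYP-D3(BJ)/6-31G(d)//B3LYP-D3(BJ)/def2-SVP in the gas phase. Its two ends show a -8.9 kcal/mol reaction energy between the reactant and the product, each at its lowest located minimum, in electronic energy at B3LYP-D3(BJ)/6-31G(d)//B3LYP-D3(BJ)/def2-SVP in the gas phase. Going from B3LYP-D3(BJ)/def2-SVP to B3LYP-D3(BJ)/6-31G(d)//B3LYP-D3(BJ)/def2-SVP, in electronic energy in the gas phase, moves the barrier, counted from the reactant at its lowest located minimum, by 0.8 kcal/mol, which counts as about the same.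

A different method on that basis set is the next check. Here the step has a barrier of 25.6 kcal/mol above the reactant at its lowest located minimum, in electronic energy at M06-2X/6-31G(d)//B3LYP-D3(BJ)/def2-SVP in the gas phase. Its two ends show a -6.6 kcal/mol reaction energy between the reactant and the product, each at its lowest located minimum, in electronic energy at M06-2X/6-31G(d)//B3LYP-D3(BJ)/def2-SVP in the gas phase. Going from B3LYP-D3(BJ)/def2-SVP to M06-2X/6-31G(d)//B3LYP-D3(BJ)/def2-SVP, in electronic energy in the gas phase, raises the barrier, counted from the reactant at its lowest located minimum, by 6.2 kcal/mol.

The remaining level changes method and basis set at once. The step has a barrier of 23.3 kcal/mol above the reactant at its lowest located minimum, in electronic energy at PBE0-D3(BJ)/def2-TZVP//B3LYP-D3(BJ)/def2-SVP in the gas phase. Its two ends show a -7.5 kcal/mol reaction energy between the reactant and the product, each at its lowest located minimum, in electronic energy at PBE0-D3(BJ)/def2-TZVP//B3LYP-D3(BJ)/def2-SVP in the gas phase. Going from B3LYP-D3(BJ)/def2-SVP to PBE0-D3(BJ)/def2-TZVP//B3LYP-D3(BJ)/def2-SVP, in electronic energy in the gas phase, raises the barrier, counted from the reactant at its lowest located minimum, by 3.9 kcal/mol.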